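`Fc1c(F)c(F)c([C:4]#[N+:6][S-:5])c(F)c1F.C[C:9]#[C:7]CO>>C[c:9]1[c:4](-c2c(F)c(F)c(F)c(F)c2F)[n:6][s:5][c:7]1CO`

`Fc1ccccc1[C:4]#[N+:6][S-:5].C[C:9]#[C:7]CO>>C[c:9]1[c:4](-c2ccccc2F)[n:6][s:5][c:7]1CO`

One class holds both reactions shown: taken from left to right as drawn, either one is a 1,3-dipolar cycloaddition of a nitrile sulfide to an alkyne.

The single change between the two reactions is the aryl group on C4: the pentafluorophenyl member has fluorine on all five free carbons of that ring, while the 2-fluorophenyl member has one fluorine atom, on a ring carbon next to the carbon bonded to C4, and hydrogen on the other four. On the left-hand side of each reaction stand two separate molecules. One is the aryl nitrile sulfide, in which C4 is triply bonded to N6 and N6 is bonded to S5, with a formal positive charge on N6 and a formal negative charge on S5. The other is the alkyne, with a triple bond between C9 and C7, a methyl group on C9 and a hydroxymethyl group on C7. On the right-hand side stands one molecule, with a five-membered ring running C4, N6, S5, C7, C9. In both members, the right-hand side has two new bonds, C4-C9 and S5-C7. C4-N6 and C9-C7, triple bonds on the left-hand side, are ring bonds on the right-hand side, and the formal charges are gone. The aryl group stands on C4 on both sides, directly on an atom whose bonds change; its fluorine atoms lie further off, on the ring of that group.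

Reactants and products keep the structures optimised at B3LYP-D3(BJ)/def2-SVP, where their harmonic frequencies are computed as well; neither the level nor the medium changes: each number is a reaction energy at B3LYP-D3(BJ)/def2-SVP in the gas phase; one definition serves both members: right-hand side less left-hand side, taken between the separate, relaxed molecules of the two sides; lower means more negative or less positive, and a lower member is named only where the two differ by more than 1.0 kcal/mol; the conditions behind a free energy are an ideal gas at 1 atm for each molecule, and 298.15 K; a product that is one molecule has less free motion than the two reactants had, and only the free energy counts that loss of entropy.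

In electronic energy, -79.9 kcal/mol is computed as the reaction energy of the pentafluorophenyl member, -77.9 kcal/mol as that of the 2-fluorophenyl member; the difference comes to 2.0 kcal/mol, and the lower value belongs to the pentafluorophenyl member.

The pentafluorophenyl member has a reaction energy of -60.5 kcal/mol in free energy, the 2-fluorophenyl member one of -58.0 kcal/mol; the pentafluorophenyl member's reaction energy is the lower of the two, by 2.5 kcal/mol.

Run the 2-fluorophenyl member's reaction forwards and the pentafluorophenyl member's backwards, on paper: the energy of that exchange is the 2-fluorophenyl member's reaction energy less the pentafluorophenyl member's.

The shifts from electronic energy to free energy are +19.4 kcal/mol (the pentafluorophenyl member) and +19.9 kcal/mol (the 2-fluorophenyl member); the difference between the two changes by 0.5 kcal/mol, from +2.0 kcal/mol to +2.5 kcal/mol.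

For 363 pairs from 281 reactions of the class, one reaction energy shifts by 16.9 kcal/mol and a pair's difference by 0.3 kcal/mol (median sizes); in eight pairs out of ten the difference changes by 0.8 kcal/mol at most; a lower member is named in electronic energy in 186 pairs; in free energy that member stays lower in 170, gives way in none, and the call is too close in 16; this pair was itself counted.

For a pair of the class that was not counted, take the difference as it stands in electronic energy and use that value in free energy: eight pairs out of ten stay within 0.8 kcal/mol; the lower member stays the lower in 170 of 186 pairs that can be ranked; the 0.3 kcal/mol of a difference compares with 16.9 kcal/mol for a reaction energy on its own: at least double; the accuracy of the harmonic treatment is not what these counts test.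

In this pair the difference changes by 0.5 kcal/mol, within the rule's 0.8 kcal/mol; and the pentafluorophenyl member keeps the lower reaction energy from electronic energy to free energy.

How often such an estimate holds was counted on some computed cases of the class; for further cases it may hold less often.

On the same geometries the more reliable ωB97M-V/def2-TZVP gives electronic reaction energies of -88.2 kcal/mol for the pentafluorophenyl member and -84.9 kcal/mol for the 2-fluorophenyl member.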